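Let me start from the drawing: `C=[CH:7]C.[H]/[N:5]=[C:2](\N)[NH:1][OH:6]>>C=[C:7](C)[C:2](N)([NH2:5])[NH2+:1][O-:6]`. The forecaster thought of an insertion of the C2-N1 unit into the vinylic bond C7-H7, with a proton shift coupled to it. I pin that down on the molecules. Partner A is `[H]/[N:5]=[C:2](\N)[NH:1][OH:6]`, which bears N1, C2, N5, O6 and H6, and partner B is `C=[CH:7]C`, which bears C7 and H7.

Now I read the changes off the labels. Three bonds form: C7-C2, H7-N1 and N5-H6. Two bonds break: C7-H7 and O6-H6. H7 moves from C7 to N1. H6 moves from O6 to N5. C2-N5 drops to a single bond. The drawn product carries a positive charge on N1 and a negative charge on O6.

Next I follow the reasoning on the height of the step. The forecaster judged the vinylic carbon-hydrogen bond to be strong and poorly polarized. The forecaster reasoned that C7 would be no useful nucleophile. It reasoned that C2 would be no good electrophile either. The forecaster expected the passage of H7 from C7 to N1 to be tight. The forecaster argued that the relay of H6 from O6 to N5 would bring small relief because the hydroxyl proton would not be acidic. The forecaster concluded that the step would be hard and committed to a figure for the barrier.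

Then I follow its reasoning on the saddle point. The forecaster reasoned that the step would be strongly uphill because the product would carry separated charges. The forecaster inferred that the saddle point would resemble that product and be late. It expected C7-H7 to be stretched by then. It expected O6-H6 to be lengthened as well, with H6 sitting between O6 and N5.

Now the calculation. Unless something else is named, an energy here is an electronic energy at ωB97M-V/def2-TZVP on geometries from B3LYP-D3(BJ)/def2-SVP in the gas phase, and a barrier is counted from the separated molecules.

I begin with the frontier orbitals. Partner A offers the HOMO of partner A at -6.0 eV at B3LYP-D3(BJ)/def2-SVP, and partner B offers the LUMO of partner B at 0.4 eV at B3LYP-D3(BJ)/def2-SVP. Which pairing sits closer? The gap from the HOMO of partner B to the LUMO of partner A at B3LYP-D3(BJ)/def2-SVP, 7.8 eV, is larger than the gap from the HOMO of partner A to the LUMO of partner B at B3LYP-D3(BJ)/def2-SVP, 6.4 eV.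

Now the cost of bending the two molecules. The 20.2 kcal/mol of electronic energy to distort partner A, the 58.1 kcal/mol of electronic energy to distort partner B and the electronic interaction energy of -10.8 kcal/mol between them add up to the barrier of 67.5 kcal/mol in electronic energy above the separated molecules at B3LYP-D3(BJ)/def2-SVP in the gas phase. The electronic distortion energy of partner B at B3LYP-D3(BJ)/def2-SVP in the gas phase, 58.1 kcal/mol, is larger than that of partner A, 20.2 kcal/mol.

I commit to the height itself, with the geometries held fixed. Keeping the structures of the saddle point and of the minima on both sides as B3LYP-D3(BJ)/def2-SVP gave them, the barrier in electronic energy above the separated molecules in the gas phase is 67.5 kcal/mol at B3LYP-D3(BJ)/def2-SVP, 74.8 kcal/mol at M06-2X/def2-TZVP and 74.4 kcal/mol at ωB97M-V/def2-TZVP. The blind forecast of 65.0 kcal/mol for the barrier in electronic energy above the separated molecules at ωB97M-V/def2-TZVP//B3LYP-D3(BJ)/def2-SVP in the gas phase lies 9.4 kcal/mol under the calculated value.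

I turn to the bond that carries H7. The optimised structures have C7-H7 measuring 1.10 Å at the reactant end of the path and then C7-H7 measuring 1.68 Å at the transition state. The forecast of 1.40 Å for C7-H7 is 0.28 Å shorter than the calculated value.

Over at the hydroxyl end, the calculation has O6-H6 measuring 0.99 Å at the reactant end of the path and then O6-H6 measuring 1.01 Å at the transition state. The forecast of 1.25 Å for O6-H6 is 0.24 Å longer than the calculated value.

Lengths alone leave me short, so I move to electrons. By bond order is meant the Wiberg bond order in the IAO basis, by charge the IAO charge, at B3LYP-D3(BJ)/def2-SVP. The moving hydrogen is the next thing I check. Here I find H7 with a charge of 0.13 e at the reactant end of the path and then H7 with a charge of 0.28 e at the transition state. Its old carbon comes next. For that atom I find C7 with a charge of -0.08 e at the reactant end of the path and then C7 with a charge of -0.28 e at the transition state.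

And the shape of the path? The path runs in one stage. For the two departing hydrogens, the bond order of O6-H6 at the transition state, 0.71, is larger than that of C7-H7, 0.22. As for the sequence, along the path C7-H7 changes before O6-H6. On the second hydrogen, along the path N5-H6 and O6-H6 change together.

How far has each bond come? C7-H7 has covered 76% of the way to its product bond order at the transition state, and H7-N1 has covered 70% of the way to its product bond order. C7-C2 has covered 29% of the way to its product bond order. N5-H6 has covered 7% of the way to its product bond order, and O6-H6 has covered 8% of the way to its product bond order. The several forming and breaking bonds have made 38% of their change in bond order on average. The blind forecast that the transition state would be late does not hold: the saddle point is early.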